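In `Fc1cccc([CH2:4][OH:9])c1.C[N:1]=[CH2:5]>>Fc1cccc([CH:4]=[O:9])c1.C[NH:1][CH3:5]`, a benzene ring sits on C4, with a fluorine atom meta to the ring carbon that bears C4, and a methyl group sits on N1. The step drawn here, read from left to right, is an uncatalysed transfer of two hydrogens from an alcohol to an imine. The alcohol `[OH:9][CH2:4]c1cccc(F)c1` is a benzylic alcohol: C4 carries the ring, O9, H4 and one further hydrogen, and O9 carries H9. The imine `[CH2:5]=[N:1]C` has a double bond between N1 and C5; C5 is a methylene end with H4 absent from it, and N1 bears no hydrogen. Each side holds two neutral molecules, and the product side consists of the aldehyde `[O:9]=[CH:4]c1cccc(F)c1` and the amine `C[NH:1][CH3:5]`. In the aldehyde, C4 carries the ring, one hydrogen and O9. In the amine, N1 carries the former H9 and two methyl groups, one of which is built on C5, with the former H4 as its third hydrogen. H4 passes from C4 to C5: H4-C4 breaks and H4-C5 forms. H9 passes from O9 to N1: O9-H9 breaks and H9-N1 forms. C4-O9 rises to a double bond, and C5-N1 drops to a single bond. The comparison is of electronic energies in the gas phase; reaction energies are differences between the separate, relaxed molecules of the two sides; only the level of the energy changes: the geometries are those of B3LYP-D3(BJ)/def2-SVP. For this step the calculation gives a reaction energy of -8.6 kcal/mol at M06-2X/def2-TZVP and of -9.6 kcal/mol at ωB97M-V/def2-TZVP: a shift of -1.0 kcal/mol. Over 168 counted steps of this class, the median shift is -1.2 kcal/mol, with eight of ten between -1.6 kcal/mol and -0.9 kcal/mol; this step, one of those counted, lies inside that span. Given a further step of the class, the class's rule gives its reaction energy at ωB97M-V/def2-TZVP as the one at M06-2X/def2-TZVP less 1.2 kcal/mol, give or take 0.4 kcal/mol, that span's farthest reach from its median; the margin tells how well the one level can stand in for the other in this class, not how accurate either is. For this step the rule yields -8.6 kcal/mol less 1.2 kcal/mol, that is -9.8 kcal/mol; at ωB97M-V/def2-TZVP the calculation gives -9.6 kcal/mol; 0.2 kcal/mol apart, inside the margin.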